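Read the groups off the drawing first: `CC(=O)N(C)[C@@H:1](C)[C:8](=O)[CH:2]=[N+:3]=[N-:4]>>CC(=O)N(C)[C@@H:1](C)[CH:2]=[C:8]=O.[N:3]#[N:4]`. C1 carries a methyl group, one hydrogen and an amide nitrogen, and that nitrogen has a methyl group and an acetyl group of its own. C1 is a stereocentre, and its fourth bond runs to C8. C8 is a ketone carbon, with its oxygen double-bonded to it, and its other neighbour is C2. C2 carries one hydrogen and the diazo group: N3 sits on C2 with a formal plus charge, and N4 stands at the end with a formal minus charge. One molecule goes in, and two come out. C2-N3 breaks, and N3 and N4 leave as a molecule of nitrogen, joined by a triple bond. In the same step C1-C8 breaks and C1-C2 forms, which carries C1, with everything on it, over from the ketone carbon onto its neighbour. C8-C2 rises to a double bond. The new organic product is a ketene: C8 now bears its oxygen and C2, each by a double bond, and C2 bears C1 and its hydrogen.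

47 reactions that we have computed ourselves make up a card (a summary in numbers, counted over reactions of one class) of this reaction's class: each is, as drawn, a Wolff rearrangement; these reactions all start from a diazoketone whose carbonyl carbon is bound to a CH2 group or a saturated CH group. The setting: electronic energy, ωB97M-V/def2-TZVP//B3LYP-D3(BJ)/def2-SVP, the gas phase; a barrier is measured from the minimum at the reactant end of the path. The card's barriers have a median of 33.9 kcal/mol; eight of ten lie between 32.7 kcal/mol and 37.0 kcal/mol. For a member left out, the estimate by the others' median lies 1.4 kcal/mol from its calculated barrier on the mean; it comes within two kcal/mol for 81% of the members. Left out in its turn, this reaction is given 33.9 kcal/mol. 36.9 kcal/mol is the barrier from this reaction's own calculation. That lies at the upper edge of the span of the card's middle eight tenths, within 0.1 kcal/mol of that end. The estimate is 3.0 kcal/mol too low; this miss is larger than the card's mean error, 1.4 kcal/mol. At the saddle point, in eight of ten of the card's reactions C1-C2 measures between 2.21 Å and 2.28 Å; the card's estimate is 2.24 Å, the calculated length 2.24 Å; in eight of ten of the card's reactions C1-C8 measures between 1.59 Å and 1.66 Å; the card's estimate is 1.61 Å, the calculated length 1.64 Å; in eight of ten of the card's reactions C2-N3 measures between 2.09 Å and 2.22 Å; the card's estimate is 2.16 Å, the calculated length 2.08 Å.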